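`C/[N:3]=[C:1](\C(F)(F)F)[O:9][c:6]1ccc([N+](=O)[O-])cc1>>C[N:3]([C:1](C(F)(F)F)=[O:9])[c:6]1ccc([N+](=O)[O-])cc1`

`C/[N:3]=[C:1](\C(F)(F)F)[O:9][c:6]1ccc(Cl)cc1>>C[N:3]([C:1](C(F)(F)F)=[O:9])[c:6]1ccc(Cl)cc1`

One class holds both reactions shown: taken from left to right as drawn, either one is a Chapman rearrangement.

In the nitro member and the chloro member alike, the bonds that change lie between the same four atoms: the ring carbon C6, the oxygen O9, the carbon C1 and the nitrogen N3. The left-hand side of each reaction is a single molecule in which a para-substituted benzene ring is bonded through C6 to O9. O9 is singly bonded to C1, which carries a trifluoromethyl group and is doubly bonded to N3, and N3 carries a methyl group. The right-hand side is again a single molecule, an isomer of the left-hand one: a tertiary amide whose nitrogen N3 is bonded to the methyl group, to C1 and to the ring through C6, with C1 as the carbonyl carbon. C6-N3 forms and C6-O9 breaks. O9-C1 rises to a double bond, and C1-N3 drops to a single bond. The one group that differs between the members is the ring substituent: a nitro group in the nitro member, a chlorine atom in the chloro member. It sits further off, on neither an atom whose bonds change nor a neighbour of one. On both sides of each reaction it stands on the ring carbon para to C6, three ring bonds from C6, which bears O9 on the left-hand side and N3 on the right-hand side.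

The four numbers rest on the structures optimised in the gas phase; reaction energies are ranked with their signs, the more negative being the lower, and not ranked at 1.0 kcal/mol or less apart; the four reaction energies are electronic energies, computed at B3LYP-D3(BJ)/def2-SVP; a reaction energy is, for both members, the difference between the reactant and the product, each at its lowest located minimum, left-hand side subtracted from right-hand side.

In the gas phase, -19.8 kcal/mol is computed as the reaction energy of the nitro member, -21.5 kcal/mol as that of the chloro member: the chloro member is lower in reaction energy by 1.7 kcal/mol.

The nitro member has a reaction energy of -23.0 kcal/mol in a conductor-like polarizable continuum model of acetonitrile, the chloro member one of -24.6 kcal/mol, so that the chloro member lies 1.6 kcal/mol lower.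

The difference, the chloro member's reaction energy less the nitro member's, is itself a reaction energy: that of a formal exchange, the chloro member's reaction run forwards and the nitro member's run backwards.

From the gas phase to the conductor-like model of acetonitrile, -3.2 kcal/mol is the shift of the nitro member's reaction energy and -3.1 kcal/mol that of the chloro member's; the difference was -1.7 kcal/mol and becomes -1.6 kcal/mol: a change of 0.1 kcal/mol.

For this class the count runs over 178 pairs, which draw on 132 reactions: a reaction energy shifts by 1.3 kcal/mol in the median, a difference by 0.3 kcal/mol (sizes only); eight in ten differences change by 0.9 kcal/mol at most; 67 pairs can be ranked in the gas phase, and in the conductor-like model of acetonitrile the ranking is unchanged in 47, reversed in 1 and lost, as too close, in 19; this pair is part of that count.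

On a further pair from this class, carry the difference in the gas phase over unchanged; eight times out of ten the difference in the conductor-like model of acetonitrile lies within 0.9 kcal/mol of that; the lower member stays the lower in 47 of 67 pairs that can be ranked; one reaction energy alone shifts by 1.3 kcal/mol in the median, at least double the 0.3 kcal/mol of a difference; whether the continuum model is right in itself, these counts do not say.

This pair's own difference changes by 0.1 kcal/mol between the two settings, within the rule's 0.9 kcal/mol; in the gas phase as in the conductor-like model of acetonitrile, the lower reaction energy belongs to the chloro member.

How often such an estimate holds was counted on some computed cases of the class; for further cases it may hold less often.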